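`O=[C:5]=[CH:4]F.Fc1cc(F)cc([CH:7]=[O:9])c1>>O=[C:5]1[C@H:4](F)[C@H:7](c2cc(F)cc(F)c2)[O:9]1`

`C[CH:4]=[C:5]=O.Fc1cc(F)cc([CH:7]=[O:9])c1>>C[C@H:4]1[C:5](=O)[O:9][C@H:7]1c1cc(F)cc(F)c1`

Read from left to right, both reactions drawn here are of one class: each is a [2+2] cycloaddition of a ketene with a carbonyl compound to a beta-lactone.

The single change between the two structures sits on the ketene: the fluoro member has a fluorine atom on C4, and the methyl member has a methyl group there. In each ketene, C4 also carries one hydrogen and is double-bonded to C5, the central carbon, which is double-bonded to a terminal oxygen. The partner is the same in both reactions: an aromatic aldehyde with fluorine atoms at the two meta positions of its benzene ring. C7 is the aldehyde carbon and O9 is the aldehyde oxygen. Two bonds form in each reaction. C4-C7 joins the substituted end of the ketene to the aldehyde carbon, and C5-O9 joins the central ketene carbon to the aldehyde oxygen. C4-C5 drops to a single bond, and C7-O9 drops to a single bond. The changed group sits directly on C4, an atom of the new bond C4-C7. Each product is a beta-lactone, a four-membered ring of three carbons and one oxygen. The ring carbonyl keeps the ketene's oxygen, one neighbouring ring carbon bears the fluorine or methyl group, and the next ring carbon bears the difluorophenyl ring.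

All barriers here are electronic energies in the gas phase; the zero of both barriers is the separated molecules; the energies at both levels rest on the geometries optimised at B3LYP-D3(BJ)/def2-SVP; which barrier is the lower is said only for gaps over 1.0 kcal/mol.

At B3LYP-D3(BJ)/def2-SVP, the fluoro member has a barrier of 8.1 kcal/mol and the methyl member one of 18.8 kcal/mol; the gap is 10.7 kcal/mol, and the lower barrier is the fluoro member's.

The fluoro member's barrier stands at 13.3 kcal/mol and the methyl member's at 24.3 kcal/mol at ωB97M-V/def2-TZVP: the two lie 11.0 kcal/mol apart, and the fluoro member has the lower barrier.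

From B3LYP-D3(BJ)/def2-SVP to ωB97M-V/def2-TZVP the fluoro member's barrier moves by +5.2 kcal/mol and the methyl member's by +5.5 kcal/mol; taken as the methyl member's barrier less the fluoro member's, the gap is +10.7 kcal/mol at B3LYP-D3(BJ)/def2-SVP and +11.0 kcal/mol at ωB97M-V/def2-TZVP, a move of 0.3 kcal/mol.

For the 461 pairs counted in this class, which 357 reactions make up, a barrier's move has a median size of 4.7 kcal/mol, a gap's move one of 0.7 kcal/mol, and eight of ten gaps move by no more than 1.5 kcal/mol; the order that is called at B3LYP-D3(BJ)/def2-SVP, in 338 pairs, stands at ωB97M-V/def2-TZVP in 306, is turned round in 4 and is too close to call in 28; this pair is among those counted.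

When a further pair of the class is taken up, the gap at B3LYP-D3(BJ)/def2-SVP carries over to ωB97M-V/def2-TZVP as it is, within 1.5 kcal/mol in eight cases of ten; a single barrier is another matter: its median move, 4.7 kcal/mol, is at least twice the gap's, 0.7 kcal/mol; how true either level is lies outside these numbers.

Here the gap moves by 0.3 kcal/mol and so lies within the 1.5 kcal/mol that eight of ten keep; the pair's order holds: the fluoro member has the lower barrier at B3LYP-D3(BJ)/def2-SVP and at ωB97M-V/def2-TZVP.

How often such an estimate holds was counted on some computed cases of the class; for further cases it may hold less often.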